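`[H]/N=[C:6](/[CH3:14])[CH2:5]C[CH:13]=[O:1]>>C1[CH:13]([OH:1])[CH2:5]1.N=[C:6]=[CH2:14]` is the first reaction. `[H]/[N:9]=[C:8]1\[O:16][CH2:7][CH2:3][CH2:12]1>>[CH2:7]=[CH2:3].[NH:9]1[C:8](=[O:16])[CH2:12]1` is the second reaction. How close to each other do the two barriers lie, that of the open-chain imino aldehyde splitting into cyclopropanol and a ketenimine and that of the cyclic imidate splitting into ethene and an aziridinone, in electronic energy and in free energy?

I start with the first reaction. The reactant is `[H]/N=[C:6](/[CH3:14])[CH2:5]C[CH:13]=[O:1]`. It is an open chain. One end is an aldehyde: carbon C13 with its double bond to oxygen O1. Next to C13 comes a methylene group that carries no label. Then comes the methylene carbon C5. C5 is bonded to C6, the carbon of the imine. C6 holds a double bond to a nitrogen, and that nitrogen bears one hydrogen. Neither of them is labelled. The remaining place on C6 is taken by the methyl carbon C14, and H14 is one of its three hydrogens. I commit to the map and move to the changes. C5-C13 forms. That links two carbons already bridged by the unlabelled methylene, and a ring closes. The ring has three carbons. O1-H14 forms, and the oxygen becomes a hydroxyl group. C13-O1 drops to a single bond. C5-C6 breaks, and the chain is in two parts. C14-H14 breaks. C14-C6 rises to a double bond. I check the ends. One product is `C1[CH:13]([OH:1])[CH2:5]1`, cyclopropanol. The other is `N=[C:6]=[CH2:14]`, where C6 holds two double bonds, one to C14 and one to the nitrogen. The aldehyde is gone. The methyl group is gone. Two bonds form and two break. The reacting atoms C6, C14, H14, O1, C13 and C5 form a ring of six at the saddle point.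

Now the second reaction. The reactant is `[H]/[N:9]=[C:8]1\[O:16][CH2:7][CH2:3][CH2:12]1`. It is a ring of five atoms. I walk round it: O16, C7, C3, C12, C8, and back to O16. C7, C3 and C12 are methylene carbons. C8 is bonded to the ring oxygen and to C12, and it holds a double bond to N9 outside the ring. N9 bears one hydrogen. On to the changes. N9-C12 forms. C12-C3 breaks. C7-O16 breaks. Those two cuts free C7 and C3 from the rest. C3-C7 rises to a double bond, and the pair leaves as `[CH2:7]=[CH2:3]`, ethene. C8-O16 rises to a double bond, a carbonyl group. N9-C8 drops to a single bond. What remains is `[NH:9]1[C:8](=[O:16])[CH2:12]1`. It is a ring of three atoms, one nitrogen and two carbons, with the carbonyl oxygen outside. One bond forms and two break. Every hydrogen keeps its partner. The reacting atoms N9, C12, C3, C7, O16 and C8 form a ring of six at the saddle point.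

Now I lay the drawings side by side. Alike: each reactant has a carbon-nitrogen double bond whose nitrogen bears a hydrogen. Each gives a three-membered ring and an unsaturated fragment. Each has six reacting atoms in a ring. Unlike: one reactant is a chain, the other a ring. The chain's nitrogen takes no part in any changing bond, while the ring's nitrogen makes the new bond. The chain builds a ring of carbons alone; the cyclic imidate trades a five-membered ring for a three-membered one with nitrogen in it. The oxygen ends as a hydroxyl group in one case and as a carbonyl group in the other.

Sorting the two by hydrogen and by molecule count, in the first reaction a hydrogen is among the atoms whose bonds form or break, in the second reaction none is; both start from one molecule and end as more than one.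

All barriers here stand at ωB97M-V/def2-TZVP on geometries from B3LYP-D3(BJ)/def2-SVP in the gas phase; each barrier is counted from the minimum at the reactant end of the path. Temperature 298.15 K; zero-point and thermal terms from a frequency calculation at B3LYP-D3(BJ)/def2-SVP. The first reaction's barrier in kcal/mol: electronic energy 92.0; with zero-point energy 87.0; enthalpy 86.9; free energy (harmonic, 1 atm) 87.5; free energy (low modes after Grimme, 1 M) 87.4. The barrier of the second reaction, kind by kind, in kcal/mol: 92.6 (electronic energy), 87.3 (with zero-point energy), 88.2 (enthalpy), 86.3 (free energy, harmonic, 1 atm), 86.4 (free energy, low modes after Grimme, 1 M). A move of the standard state from 1 atm to 1 M changes neither free-energy barrier: one species goes in and one saddle point comes out in each reaction. What is left of the last step once the standard state is set aside, -0.1 in the first reaction and +0.1 kcal/mol in the second, is the low modes' treatment after Grimme.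

Back to my question on the chain's split and the ring's split: in electronic energy and in free energy (low modes after Grimme, 1 M) alike the two barriers lie within 1.0 kcal/mol of each other. H14 leaves carbon C14 and ends on oxygen O1, and among its kin the first reaction's zero-point step, -5.0 kcal/mol, lies between the first and the last tenth of the 345 reactions from one molecule, where a hydrogen goes from carbon to oxygen: median -4.1, first and last tenth -5.2 and -2.9 kcal/mol. For the ring opening where N9, C12, C3, C7, O16 and C8 make up the six reacting atoms, the second reaction's zero-point step, -5.3 kcal/mol, lies below the first tenth of the 117 reactions from one molecule with no hydrogen among the atoms whose bonds form or break, whose changing bonds close a ring of six: median -2.2, first and last tenth -3.9 and -0.5 kcal/mol. Chain and ring side by side now: zero-point energy shifts the first reaction's barrier by -5.0 and the second's by -5.3 kcal/mol: the two steps are about the same. I count the bonds to hydrogen off the drawings, nine in the open chain and seven in the cyclic imidate, and above 2,500 cm-1 the first reaction has nine modes in the reactant and eight at the saddle point, the second seven and seven; in both the first count equals the number of bonds to hydrogen atoms. C14-H14 breaks and O1-H14 forms in the chain; of the two zero-point steps the modes above 2,500 cm-1 give -3.6 in the first reaction and +0.9 kcal/mol in the second, 4.5 kcal/mol apart, the lower in the first reaction; all other modes together give -1.4 in the first and -6.2 kcal/mol in the second. Last, pairs with a moving hydrogen on one side alone: this pair's two zero-point steps are about the same; in 78 of 100 pairs of this kind the zero-point step is the lower where a hydrogen is among the atoms whose bonds form or break.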